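On seeing `N#CC[C@@H]1C[C@@H:4]2[CH:8]=[N:7][C@H:2]1[N:9]=[N:5]2>>N#CC[C@@H]1C[CH:4]=[CH:8][N:7]=[CH:2]1.[N:5]#[N:9]`, the forecaster thought of the dinitrogen that leaves and judged the step strongly downhill. The step drawn here, read from left to right, is a retro-Diels-Alder loss of dinitrogen from the bridged adduct of an azine and an alkene or allene.

The structures can be read before anything is weighed. The reactant is a six-membered ring with one nitrogen in it, spanned by an azo bridge. The ring also holds one carbon-nitrogen double bond and one methylene, and a further ring carbon carries a methylene with the cyano group. C2 bears N7, N9 and the ring carbon with that substituent, while C4 bears C8, N5 and the ring methylene. As drawn, C4-N5 and N9-C2 break, and N5 and N9 leave as dinitrogen. C4-C8 rises to a double bond, C2-N7 rises to a double bond, N5-N9 rises to a triple bond, and N7-C8 drops to a single bond. What remains is again a six-membered ring, `N#CC[C@H]1C=NC=CC1`.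

The forecaster reasoned that a strongly downhill step should pass through an early transition state. It expected both breaking bonds to be stretched beyond their single-bond length at that point. The forecaster argued that a carbon flanked by two nitrogens could stabilise developing positive character through the lone pair on N7. The forecaster concluded that N9-C2 would be the longer of the two breaking bonds at the transition state. The forecaster judged that bridged azo compounds of this type would lose dinitrogen readily. It reasoned that opening the bicyclic framework and gaining a conjugated system would lower the barrier relative to a simple acyclic extrusion.

Now the energies. Unless something else is named, barriers are counted from the minimum at the reactant end of the path and given in electronic energy, in the gas phase, at ωB97M-V/def2-TZVP//B3LYP-D3(BJ)/def2-SVP. The overall balance of the step is a reaction energy that comes to -35.0 kcal/mol in electronic energy between the minima at the two ends of the path at ωB97M-V/def2-TZVP//B3LYP-D3(BJ)/def2-SVP in the gas phase. For the climb itself, the calculation gives a barrier of 11.2 kcal/mol in electronic energy above the minimum at the reactant end of the path at ωB97M-V/def2-TZVP//B3LYP-D3(BJ)/def2-SVP in the gas phase. The blind forecast of 22.0 kcal/mol for the barrier in electronic energy above the minimum at the reactant end of the path at ωB97M-V/def2-TZVP//B3LYP-D3(BJ)/def2-SVP in the gas phase lies 10.8 kcal/mol over the calculated value.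

The saddle point has a single imaginary frequency of 507i cm-1, and the path runs in one stage. Geometry comes next. The optimised reactant has C4-N5 at 1.51 Å at the reactant end of the path and N9-C2 at 1.51 Å. On the first of these bonds, the saddle point shows C4-N5 at 1.87 Å at the transition state. The forecast of 2.05 Å for C4-N5 is 0.18 Å longer than the calculated value. The second bond of the bridge stands with N9-C2 at 1.79 Å. The forecast of 2.15 Å for N9-C2 is 0.36 Å longer than the calculated value. The forecast that N9-C2 would be the longer of the two breaking bonds does not hold: C4-N5 is the longer at the saddle point. Within the motion that carries the system across the saddle point, of the stretching of the two breaking bonds in the imaginary mode, C4-N5 makes up 57%, and of the stretching of the two breaking bonds in the imaginary mode, N9-C2 makes up 43%.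

Bonding can be followed in the same structure. Charges are IAO charges and bond orders are Wiberg bond orders in the IAO basis, at B3LYP-D3(BJ)/def2-SVP. The two bonds to the bridge carry a C4-N5 bond order of 0.55 at the transition state and an N9-C2 bond order of 0.59. In the ring, the saddle point has a C4-C8 bond order of 1.26 and a C2-N7 bond order of 1.28, along with an N7-C8 bond order of 1.57. The departing pair of nitrogens shows an N5-N9 bond order of 2.34. The bridge nitrogens begin with N5 with a charge of -0.09 e at the reactant end of the path and N9 with a charge of -0.11 e. At the saddle point they carry N5 with a charge of -0.06 e at the transition state and N9 with a charge of -0.06 e.

How far have the breaking bonds come? C4-N5 stands at 41% of its change in bond order, and N9-C2 stands at 37% of its change in bond order. On average the two breaking bonds stand at 39% of their change in bond order. On the position of the saddle point along the path, the blind forecast that the transition state would be early holds: the saddle point is early.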